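`O=C(c1ccccc1-c1ccccc1)[O:6][C@@H:9]1[CH2:1][CH2:8][CH2:5][N:3]([C:4](CCc2ccccc2)=[O:7])[CH2:2]1`

The phenylpropanoyl chain on N3 and the biphenyl ester held on C9 through O6 are the same on both sides of this step, and so is the handedness at C9. `O=C(c1ccccc1-c1ccccc1)[O:6][C@@H:9]1[CH2:1][CH2:8][CH2:5][N:3]([C:4](CCc2ccccc2)=[O:7])[CH2:2]1` Read the moving part as the ring itself, walking from C9 through C2-N3-C5-C8-C1 and back to C9, while both side arms ride along. No bond forms or breaks: this is a piperidine ring moving out of its chair. O6 on C9 is equatorial in the starting chair. A chair lies at the start and a twist-boat at the end. OrbMol v2 (a neural network potential) gave both energies and geometries.

The forecaster reasoned that the acyl group held N3 almost flat and tied to the carbonyl C4-O7, which left the torsions about C2-N3 and N3-C5 softer than those of a carbon chain and put both the barrier and the twist-boat slightly under the values for cyclohexane. The barrier itself was pinned on eclipsing along the all-carbon stretch C5-C8-C1-C9 as the ring passed through a half-chair-like shape, with the amide staying flat and its rotamer unchanged. The acyl chain and its phenyl end were taken as spectators lying away from the ring, pressing only a little on C2 and C5 from the amide plane. O6 was thought comfortable at the start and likely to gain little new strain in the twist-boat, where it would sit pseudo-equatorial or isoclinal, while its polar bond to C9 might line up a little better or worse with the amide dipole. The biphenyl ester seemed remote, and the forecaster assumed its folding held, leaving contact between aromatic rings as a minor shift in energy. On those grounds a firm figure was committed for the barrier and another for the twist-boat above the chair.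

What does it cost to take this ring out of its chair? The measure is gas-phase electronic energy, from the starting minimum, if nothing else is said. The ring climbs a barrier of 9.7 kcal/mol in electronic energy. The path was traced from a single initial conformer. Adding the thermal terms gives a barrier of 9.7 kcal/mol in free energy at 298 K, Grimme's treatment of low modes. For the barrier in electronic energy the forecast stood at 9.5 kcal/mol, 0.2 kcal/mol too low.

Now look at where the ring lands. The second minimum sits 3.3 kcal/mol above the first in electronic energy. The free energy of the step at 298 K comes to 3.2 kcal/mol. The guess for end minus start in electronic energy, 4.5 kcal/mol, came out 1.2 kcal/mol too high. That leaves 6.4 kcal/mol in electronic energy for the reverse step.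

Three readings then follow the shape along the way. The total pucker of the ring reads 0.59 Å at the top, against 0.58 Å in the chair and 0.77 Å in the twist-boat. At the top the total of the bond angles around N3 comes to 358°; it is about 355° in the chair and about 360° in the twist-boat. The departure from flat about N3-C4 is about 10° at the top. The potential approximates ωB97M-V in def2-TZVPD. Keep these figures beside the drawing when you next sketch this ring with its two arms. Other ways out of this chair, and the other chair, were not computed.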